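Where do the frontier orbitals of the two molecules lie? Partner A is `COC(=O)[C:4]#[N+:1][O-:6]`, which bears N1, C4 and O6, and partner B is `[N:9]#[C:8]S(=O)(=O)c1ccc(Cl)cc1`, which bears C8 and N9. Partner A has the HOMO of partner A at -7.7 eV at B3LYP-D3(BJ)/def2-SVP and the LUMO of partner A at -1.9 eV at B3LYP-D3(BJ)/def2-SVP. Partner B has the HOMO of partner B at -7.9 eV at B3LYP-D3(BJ)/def2-SVP and the LUMO of partner B at -2.4 eV at B3LYP-D3(BJ)/def2-SVP.

Which pairing of a filled orbital with an empty one has the narrower gap? The gap from the HOMO of partner A to the LUMO of partner B at B3LYP-D3(BJ)/def2-SVP, 5.2 eV, is smaller than the gap from the HOMO of partner B to the LUMO of partner A at B3LYP-D3(BJ)/def2-SVP, 6.1 eV.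

What do these two molecules make? The step as drawn is `COC(=O)[C:4]#[N+:1][O-:6].O=S(=O)(c1ccc(Cl)cc1)[C:8]#[N:9]>>COC(=O)[c:4]1[n:1][o:6][c:8](S(=O)(=O)c2ccc(Cl)cc2)[n:9]1`. As drawn, from left to right, this step is a 1,3-dipolar cycloaddition of a nitrile oxide to a cyano group.

Now the atoms. In partner A, C4 carries the ester group and is triply bonded to N1, and N1 bears O6. In partner B, C8 carries the sulfonyl group with its chlorophenyl ring and is triply bonded to N9. Two bonds form, C4-N9 and O6-C8. Read around the product ring: C4, N1, O6, C8, N9 and back to C4, five atoms in all. The ester group remains on C4 and the sulfonyl group on C8.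

The drawn structures leave several questions open. How far apart do the new bonding partners still stand at the transition state? Does one new bond change ahead of the other? What does each molecule pay to reach that geometry?

The saddle point, with a single imaginary frequency of 369i cm-1, has lengths of 2.04 Å for C4-N9 and 2.25 Å for O6-C8 at the transition state. The product end of the path has a C4-N9 distance of 1.38 Å at the product end of the path and an O6-C8 distance of 1.34 Å.

Bond orders are Wiberg bond orders in the IAO basis, at B3LYP-D3(BJ)/def2-SVP. How far have the new bonds come by the saddle point? The structure there carries a bond order of 0.31 for C4-N9 at the transition state and a bond order of 0.20 for O6-C8. Among the bonds already present in the partners, it has a bond order of 1.41 for N1-O6, a bond order of 2.07 for C4-N1 and a bond order of 2.62 for N9-C8. The two forming bonds have made 22% of their change in bond order on average, and this is an early transition state.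

And the sequence of events? Along the path C4-N9 changes before O6-C8, and the path has a single stage.

What does it cost to bend each partner into shape? The setting, unless another is named: electronic energy, M06-2X/def2-TZVP//B3LYP-D3(BJ)/def2-SVP, the gas phase, with a barrier measured from the complex of the two partners. The electronic distortion energy of partner A at B3LYP-D3(BJ)/def2-SVP in the gas phase, 19.3 kcal/mol, is larger than that of partner B, 2.5 kcal/mol. Opposite this cost stands an electronic interaction energy of -14.5 kcal/mol between the two distorted partners at the transition state at B3LYP-D3(BJ)/def2-SVP in the gas phase.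

How high is the barrier? The climb from the complex comes out as a 22.1 kcal/mol barrier in electronic energy above the complex of the two partners at M06-2X/def2-TZVP//B3LYP-D3(BJ)/def2-SVP in the gas phase.

Where does the step end? The five-membered ring closes the path with a reaction energy of -49.8 kcal/mol in electronic energy between the minima at the two ends of the path at M06-2X/def2-TZVP//B3LYP-D3(BJ)/def2-SVP in the gas phase.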